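`[H]/[N:8]=[CH:3]/[O:4][C:2](C)=O`

The ring to watch holds four atoms at the saddle point, C2, O4, C3 and N8, in the reaction `[H]/[N:8]=[CH:3]/[O:4][C:2](C)=O>>C[C:2](=O)[NH:8][CH:3]=[O:4]`. Sorted by what happens to the bonds, this step stands with steps that start from one molecule, from two public data sets, recomputed at one level, in which likewise a carbon-nitrogen bond forms, a carbon-oxygen bond breaks, a carbon-oxygen single bond becomes a double bond and a carbon-nitrogen double bond becomes a single bond. Membership goes by the changing bonds and by which of them share an atom, not by what else the molecule bears; the largest member has 9 non-hydrogen atoms.

The starting molecule is an acetyl group tied through oxygen to a one-carbon imine unit. C2 is the acetyl carbon: it carries a methyl group and a doubly bound oxygen, and its single bond to O4 links the two parts of the molecule. O4 is bound to C3, and C3 carries one hydrogen and a double bond to N8. N8 carries one hydrogen and has C3 as its only other neighbour. N8 and C2 are not bonded in this molecule; they stand three bonds apart, through C3 and O4. In the step, C2-N8 forms and C2-O4 breaks. O4-C3 rises to a double bond, and C3-N8 drops to a single bond. The product has a nitrogen between two carbonyl groups: N8 bears C2, C3 and its one hydrogen, and C3 now ends a formyl group with O4 as its oxygen.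

B3LYP-D3(BJ)/def2-SVP, gas phase, for energies, geometries and harmonic frequencies alike; in this class one molecule passes through the saddle point, and both barriers count from the minimum at the reactant end of the path. The energy that vibrations keep at absolute zero, the zero-point energy, differs between starting point and saddle point: that difference is added to the electronic barrier. This step's barrier goes from 20.9 kcal/mol in electronic energy to 19.8 kcal/mol with zero-point energy: by -1.1 kcal/mol. Four in five of 46 counted steps of the class show a correction from -3.1 kcal/mol to -1.1 kcal/mol, median -2.1 kcal/mol; this step's correction lies at the upper end of that range. To estimate a further step of this class, take 2.1 kcal/mol off its electronic barrier and expect to be within 1.0 kcal/mol, as for at least four in five counted steps. The rule's answer for this step is 18.8 kcal/mol, the calculated barrier 19.8 kcal/mol; they part by 1.0 kcal/mol: inside the margin.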